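`O=[C:7](O)[NH:2][CH:6]=[O:4]`

Two bonds carry this rearrangement: C7-O4 forms and N2-C7 breaks. In the reactant `O=[C:7](O)[NH:2][CH:6]=[O:4]`, the nitrogen N2 holds three partners: its hydrogen, the formyl carbon C6 and the carboxyl carbon C7. The oxygen O4 is doubly bonded to C6 and has no link to C7. In the product `[H]/[N:2]=[CH:6]/[O:4][C:7](=O)O`, the carboxyl group stands on O4, and N2 keeps only its hydrogen and C6. The drawn structures show two further changes inside the formyl unit. N2-C6 rises to a double bond. C6-O4 drops to a single bond. The whole event is thus a shift of the carboxyl carbon from one end of a three-atom chain to the other, written as `O=[C:7](O)[NH:2][CH:6]=[O:4]>>[H]/[N:2]=[CH:6]/[O:4][C:7](=O)O`. The atoms C7, N2, C6 and O4 are the ones that take part, and at the transition state the reacting atoms form a ring of four atoms.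

The structures leave several things open. How high is the barrier for passing through this four-membered arrangement? Where along the path does the transition state lie? Does C7 let go of N2 and only then bind O4, or do the two events run side by side? How much of each bond is present at the top?

Answering these questions needs two conventions. For the bonds, by bond order is meant the Wiberg bond order in the IAO basis. For the energies, what follows is electronic energy at B3LYP-D3(BJ)/def2-SVP in the gas phase wherever nothing else is named, with each barrier counted from the minimum at the reactant end of the path.

The walk along the path begins at the reactant end, where the thing to look at is the gap between the carboxyl carbon and the formyl oxygen, set against the bond that still holds the carboxyl group on nitrogen. The calculation places the atoms as follows: 1% into the stretch of the path in which the bonds change, the electronic energy at B3LYP-D3(BJ)/def2-SVP in the gas phase stands at 9.2 kcal/mol above the minimum at the reactant end of the path; C7-O4 is 2.65 Å long (bond order 0.01), N2-C7 is 1.43 Å long (0.95).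

The next thing to watch is the carboxyl carbon at the summit, where it stands between its two partners. There, 69% into that stretch the energy stands at 48.3 kcal/mol; C7-O4 is 1.71 Å long (bond order 0.51), N2-C7 is 1.82 Å long (0.47). On the location of the summit, the transition state comes at 69% of the stretch of the path in which the bonds change, and judged by how far the bond changes have come, the transition state is central. On the balance of the two bonds, at the transition state, N2-C7 and C7-O4 are about equally far along.

The height of the summit is the answer to the opening question on the cost. The calculation gives a 48.3 kcal/mol barrier in electronic energy above the minimum at the reactant end of the path at B3LYP-D3(BJ)/def2-SVP in the gas phase. With the energy taken at the second level on the same geometry, it gives a 45.5 kcal/mol barrier in electronic energy above the minimum at the reactant end of the path at ωB97M-V/def2-TZVP//B3LYP-D3(BJ)/def2-SVP in the gas phase.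

Beyond the summit, attention goes to the product end, where the question is what remains between nitrogen and the carboxyl carbon and what the new link to oxygen has become. The calculation finds that 99% into the stretch of the path in which the bonds change, the electronic energy at B3LYP-D3(BJ)/def2-SVP in the gas phase stands at 28.4 kcal/mol above the minimum at the reactant end of the path; C7-O4 is 1.42 Å long (bond order 0.87), N2-C7 is 2.28 Å long (0.05).

The question of sequence remains, and it is settled over the whole course of the reaction. In the calculation the path runs in one stage, and along the path N2-C7 and C7-O4 change together.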